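`C[SiH:1](C)[O:4]/[C:8](C(F)(F)F)=[CH:3]\[C:9](CC#N)=[O:2]>>C[SiH:1](C)[O:2]/[C:9](CC#N)=[CH:3]\[C:8](C(F)(F)F)=[O:4]`

`C[SiH:1](C)[O:4]/[C:8](C(F)(F)F)=[CH:3]\[C:9](C(F)F)=[O:2]>>C[SiH:1](C)[O:2]/[C:9](C(F)F)=[CH:3]\[C:8](C(F)(F)F)=[O:4]`

The two reactions drawn here belong to one class: read from left to right, each is a 1,5-shift of a silyl group between the two oxygens of a silyl enol ether of a 1,3-dicarbonyl compound.

In the cyanomethyl member and the difluoromethyl member alike, the chain of reacting atoms is the same. A dimethylsilyl group, Si1 with two methyl groups and one hydrogen, stands on O4. O4 is bonded to C8, which carries a trifluoromethyl group. C8 is joined by a double bond to C3, which bears one hydrogen. C3 is bonded to C9, the carbon of a ketone whose oxygen is O2. In both reactions O2-Si1 forms and O4-Si1 breaks. C9-C3 rises to a double bond and C3-C8 drops to a single bond, while C8-O4 rises to a double bond and O2-C9 drops to a single bond.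

The one group that is changed stands on C9. In the cyanomethyl member it is a methylene carbon carrying a cyano group; in the difluoromethyl member it is a carbon carrying two fluorine atoms and one hydrogen. C9 belongs to neither the bond that forms nor the bond that breaks, and it is the direct neighbour of O2, the oxygen that takes up silicon. Each product is an isomer of its reactant: the silyl group stands on O2 of a new silyl enol ether that keeps the changed group on C9, and C8 is a ketone carbon with O4 as its oxygen and the trifluoromethyl group as its substituent.

At 1.0 kcal/mol or less a gap counts as too close to call; both members' barriers are counted from the reactant at its lowest located minimum; both media use one set of geometries, optimised in the gas phase; every barrier below is an electronic energy at B3LYP-D3(BJ)/def2-SVP.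

The barriers in the gas phase are 12.1 kcal/mol for the cyanomethyl member and 11.0 kcal/mol for the difluoromethyl member; between the two lies a gap of 1.1 kcal/mol, the difluoromethyl member being the lower.

For the cyanomethyl member the barrier in a conductor-like polarizable continuum model of acetonitrile is 11.3 kcal/mol, for the difluoromethyl member it is 10.7 kcal/mol; with 0.6 kcal/mol between the two, the barriers are too close to call.

The barriers move by -0.8 kcal/mol for the cyanomethyl member and by -0.3 kcal/mol for the difluoromethyl member between the gas phase and the conductor-like model of acetonitrile; the gap, the difluoromethyl member's barrier less the cyanomethyl member's, goes from -1.1 kcal/mol to -0.6 kcal/mol: a move of 0.5 kcal/mol.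

Across 42 counted pairs of 51 reactions in this class, a single barrier moves by a median of 1.0 kcal/mol, the gap of a pair by a median of 0.2 kcal/mol, signs left aside; eight of ten gaps stay within 0.6 kcal/mol; the order that is called in the gas phase, in 16 pairs, stands in the conductor-like model of acetonitrile in 14, is turned round in none and is too close to call in 2; this pair is among those counted.

Where a further pair of the class comes in, what the gap is in the gas phase serves as the estimate in the conductor-like model of acetonitrile, and eight of ten stay within 0.6 kcal/mol of that; a barrier by itself moves by 1.0 kcal/mol in the median, at least twice as far as a gap (0.2 kcal/mol); these numbers leave aside how near the continuum model comes to the truth.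

This pair's gap moves by 0.5 kcal/mol, within the allowance of 0.6 kcal/mol; the difluoromethyl member has the lower barrier in the gas phase; in the conductor-like model of acetonitrile the two are too close to call.

How often such an estimate holds was counted on some computed cases of the class; for further cases it may hold less often.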